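`C=[C:3](/[C:7](C)=[N:2]\[C-:9]=[NH2+])[CH3:6]`

Where does the methyl carbon C6 stand at the saddle point when it has to leave one carbon and bind another? I read the drawn structures. The reactant is `C=[C:3](/[C:7](C)=[N:2]\[C-:9]=[NH2+])[CH3:6]`. The product is `C=[C:3]=[C:7](C)/[N:2]=[C:9](/N)[CH3:6]`. The whole step is `C=[C:3](/[C:7](C)=[N:2]\[C-:9]=[NH2+])[CH3:6]>>C=[C:3]=[C:7](C)/[N:2]=[C:9](/N)[CH3:6]`.

In the reactant C6 is a methyl group on C3. C3 also carries a terminal methylene group by a double bond and is bonded to C7. C7 carries a methyl group of its own and is double-bonded to N2. N2 is bonded to C9, which is drawn with a negative formal charge next to a positively charged nitrogen group.

In the product C6 is bonded to C9. So C6-C9 forms. C6-C3 breaks. C7-C3 rises to a double bond, which puts two double bonds at C3. C7-N2 drops to a single bond. N2-C9 rises to a double bond, and the bond from C9 to the other nitrogen, drawn double in the reactant, drops to a single bond. I count the reacting atoms: C6, C3, C7, N2, C9. That gives a ring of five atoms at the transition state, with the methyl carbon held between its two partners.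

How long are the two bonds to C6 there? The calculation gives this geometry: C6-C9 at the transition state, 2.10 Å, and C6-C3, 2.08 Å, are about the same.

Lengths are one thing, bond orders another. A word on terms: by bond order is meant the Wiberg bond order in the IAO basis, by charge the IAO charge, at B3LYP-D3(BJ)/def2-SVP on the data set's geometries. How far has each bond to C6 changed? The calculation finds that C6-C9 has made 45% of its change in bond order at the transition state, and that C6-C3 has made 54% of its change in bond order. What of the backbone? At the same geometry I find C7-C3 with a bond order of 1.39 and C7-N2 with a bond order of 1.32. Does the methyl carbon carry charge in this position? The calculation assigns C6 with a charge of -0.43 e, next to C9 with a charge of 0.16 e and C3 with a charge of -0.01 e.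

Which side does the saddle point look like? By the calculation, the transition state is central.

Now the energies. The convention comes before any of them: barriers are counted from the reactant as the data set optimised it on its own; unless something else is named they are given in electronic energy, in the gas phase, at B3LYP-D3/TZVP. The energies are the RGD1 data set's own, at B3LYP-D3/TZVP; the set assigned the saddle point to this reaction with a trained classifier and reports no path followed from it at a DFT level; bond orders and charges are ours, at B3LYP-D3(BJ)/def2-SVP on the data set's geometries. How high is the climb? The calculation gives a barrier of 63.2 kcal/mol in electronic energy at B3LYP-D3/TZVP in the gas phase (above the reactant as the data set optimised it on its own). How do the two sides compare? The calculation gives a reaction energy in electronic energy at B3LYP-D3/TZVP in the gas phase (between the molecules of the two sides, each as the data set optimised it on its own) that comes to -8.4 kcal/mol. And the way back? For that the calculation gives a 71.7 kcal/mol reverse barrier in electronic energy at B3LYP-D3/TZVP in the gas phase (above the product as the data set optimised it on its own).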